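`C=C[N:7]=[N+:8]=[N-:3].FC(F)(F)OC[C:5]#[CH:1]>>C=C[n:7]1[n:8][n:3][c:5](COC(F)(F)F)[cH:1]1`

`C=C[N:7]=[N+:8]=[N-:3].C1COC(C[C:5]#[CH:1])O1>>C=C[n:7]1[n:8][n:3][c:5](CC2OCCO2)[cH:1]1`

One class holds both reactions shown: taken from left to right as drawn, either one is a 1,3-dipolar cycloaddition of an azide to an alkyne.

The single change between the two structures is one group: the trifluoromethoxy member has a trifluoromethoxy group where the 1,3-dioxolan-2-yl member has a 1,3-dioxolan-2-yl group. On the left-hand side of each reaction stand two separate molecules: vinyl azide, whose nitrogen chain runs N7, N8, N3 with the vinyl group on N7, and a terminal alkyne with its triple bond between C1 and C5, the hydrogen being on C1. On the right-hand side stands one molecule, a triazole. Its ring has five atoms. In both reactions two bonds form, N7-C1 and N3-C5, and these close the ring. No pair of atoms bonded on the left-hand side is parted on the right-hand side; the triple bond between C1 and C5 is gone, and those two atoms are ring neighbours, as are N8 and N3. The changed group is attached to a methylene carbon, and that methylene carbon is attached to C5, in the alkyne and in the triazole alike. The trifluoromethoxy group is joined to it through its oxygen, the 1,3-dioxolan-2-yl group through the ring carbon between its two oxygens.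

One definition serves both members: right-hand side less left-hand side, taken between the separate, relaxed molecules of the two sides; lower means more negative or less positive, and a lower member is named only where the two differ by more than 1.0 kcal/mol; only the kind of energy changes; level and medium stay B3LYP-D3(BJ)/def2-SVP and the gas phase; the structures of reactants and products were optimised once, at B3LYP-D3(BJ)/def2-SVP, and their harmonic frequencies come from that level too; zero-point correction means adding, for each molecule, the energy that its harmonic vibrations keep at absolute zero.

The trifluoromethoxy member's reaction energy in electronic energy amounts to -74.7 kcal/mol, the 1,3-dioxolan-2-yl member's to -73.3 kcal/mol; the difference comes to 1.4 kcal/mol, and the lower value belongs to the trifluoromethoxy member.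

For the reaction energy in the zero-point-corrected energy the calculation returns -69.9 kcal/mol for the trifluoromethoxy member and -68.5 kcal/mol for the 1,3-dioxolan-2-yl member, so that the trifluoromethoxy member lies 1.4 kcal/mol lower.

Subtracting the trifluoromethoxy member's reaction energy from the 1,3-dioxolan-2-yl member's gives the energy of a formal exchange: the 1,3-dioxolan-2-yl member's reaction forwards, the trifluoromethoxy member's backwards.

The step from electronic energy to the zero-point-corrected energy changes the reaction energy of the trifluoromethoxy member by +4.8 kcal/mol and that of the 1,3-dioxolan-2-yl member by +4.8 kcal/mol: the difference stays at +1.4 kcal/mol, the same to the tenth.

The count for this class covers 697 pairs built from 504 reactions: signs aside, the median is 5.0 kcal/mol for a reaction energy's shift and 0.1 kcal/mol for a difference's change, and 0.3 kcal/mol bounds the change in eight pairs out of ten; 438 pairs can be ranked in electronic energy, and in the zero-point-corrected energy the ranking is unchanged in 424, reversed in none and lost, as too close, in 14; this pair is one of the pairs counted for the class.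

In the case of one more pair from this class, take the difference as it stands in electronic energy and use that value in the zero-point-corrected energy: eight pairs out of ten stay within 0.3 kcal/mol; in 424 of the 438 ranked pairs the lower member stays the same; one reaction energy alone shifts by 5.0 kcal/mol in the median, at least double the 0.1 kcal/mol of a difference; agreement between the two settings is counted; the accuracy of the harmonic treatment is a separate matter.

In this pair the difference is the same to the tenth at both settings, within the rule's 0.3 kcal/mol; the ranking is the same both times: the trifluoromethoxy member lies lower in electronic energy and in the zero-point-corrected energy.

How often such an estimate holds was counted on some computed cases of the class; for further cases it may hold less often.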